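Here is the step, and you want the bonds that have to be made and broken: `FC(F)/[N:8]=[CH:9]/[CH:3]=[CH:6]\[O:2][SiH3:4]>>FC(F)[N:8](/[CH:9]=[CH:3]\[CH:6]=[O:2])[SiH3:4]`. As drawn, from left to right, this step is a 1,5-shift of a silyl group from oxygen to nitrogen. Which bond is new on the product side? N8-Si4 forms. Which one is gone? O2-Si4 breaks. What do you start from? On the left you have an open chain with an imine at one end and a silyl enol ether at the other: N8 is double-bonded to C9, C9 is singly bonded to C3, C3 is double-bonded to C6, and C6 is bonded to O2. What sits at the reacting atoms? N8 bears a difluoromethyl group, and Si4 carries three hydrogens. And on the right? You have an aldehyde at C6, with an enamine nitrogen at the other end of the chain. Along the chain, C6-O2 rises to a double bond, C9-C3 rises to a double bond, N8-C9 drops to a single bond, and C3-C6 drops to a single bond. By reaction energy is meant the difference between the reactant and the product, each at its lowest located minimum; the geometries come from B3LYP-D3(BJ)/def2-SVP and stay the same at both levels; the energies are electronic, in the gas phase. This step's reaction energy reads -1.3 kcal/mol at B3LYP-D3(BJ)/def2-SVP and -0.6 kcal/mol at B3LYP-D3(BJ)/def2-TZVP, a shift of +0.7 kcal/mol. For this class (38 counted steps), the shift has its median at +1.5 kcal/mol; +1.1 kcal/mol to +2.2 kcal/mol holds eight of ten; not among those counted, this step lies under that span. As to a further step of the class, its reaction energy at B3LYP-D3(BJ)/def2-SVP plus 1.5 kcal/mol stands for the one at B3LYP-D3(BJ)/def2-TZVP, give or take 0.7 kcal/mol, that span's farthest reach from its median; what the margin covers is the shift's spread among the counted steps, not the error of either level. This step by the rule: -1.3 kcal/mol plus 1.5 kcal/mol comes to 0.2 kcal/mol; the value computed at B3LYP-D3(BJ)/def2-TZVP is -0.6 kcal/mol; the two values lie 0.8 kcal/mol apart, outside the margin; if the 1.5 kcal/mol is left out, the gap comes to 0.7 kcal/mol, which is less: this step fares better without the rule.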